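`N#CC/[CH:4]=[CH:1]/[CH2:2][SiH3:8]`

Reading the drawing, silicon carries three hydrogens and sits on C2, a methylene carbon. Next to C2 stands C1, a carbon with one hydrogen, joined by a double bond to C4, which also has one hydrogen. C4 carries a cyanomethyl group: one methylene carbon, then the cyano group. The whole starting material is `N#CC/C=C/C[SiH3]`, or with the reacting atoms numbered, `N#CC/[CH:4]=[CH:1]/[CH2:2][SiH3:8]`. It is an open chain with five carbons, one nitrogen and one silicon, and it has no ring. The double bond is drawn trans, with C2 and the cyanomethyl carbon on opposite sides of C1-C4.

One molecule goes in and one comes out, with no partner and nothing lost. The silyl group travels from one end of the three-carbon unit to the other. At the reacting atoms, Si8-C4 forms, Si8-C2 breaks, C2-C1 rises to a double bond and C1-C4 drops to a single bond.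

The product is `C=C[C@H]([SiH3])CC#N`, numbered `N#CC[C@H:4]([CH:1]=[CH2:2])[SiH3:8]`. It has the same atoms as the starting material, connected differently. C2 is now the methylene end of a vinyl group, with C1 as the inner carbon of that group. C4 now bears four different groups: a hydrogen, the silyl group, the vinyl group and the cyanomethyl group. That makes C4 a stereocentre, drawn here as one of its two mirror forms, and the starting material has no such centre. The cyanomethyl group stays on C4 just as it was drawn, and silicon keeps its three hydrogens. The double bond, in the middle of the chain in the starting material, now stands at the end of the chain.

33 reactions that we have computed ourselves make up a card of this reaction's class: each, as drawn, a 1,3-silyl shift of an allylsilane, each with a path that joins its two ends; all of them start from an (E)- or (Z)-3-substituted allylsilane with three hydrogens on silicon, an (E)-3-substituted allyldimethylsilane, or an (E)-crotylsilane with two hydrogens and an aryl or tert-butyl group on silicon; the card was counted without this reaction, of which the same holds. Energies are electronic energies at ωB97M-V/def2-TZVP//B3LYP-D3(BJ)/def2-SVP in the gas phase; a barrier counts from the minimum at the reactant end of the path. From 45.4 kcal/mol to 49.9 kcal/mol run the middle eight tenths of the card's barriers; their median, 47.1 kcal/mol, is what the card estimates for this reaction. How far such an estimate carries, the members show: left out in turn and given the median of the others, they are missed by 1.8 kcal/mol on the mean; for 76% of them the estimate lies within two kcal/mol. Calculated, this reaction's barrier is 48.8 kcal/mol. This barrier lies inside the span in which eight of ten of the card's barriers lie. The estimate came out 1.7 kcal/mol too low, a miss about as large as the card's mean error of 1.8 kcal/mol. At the saddle point, Si8-C4: between 2.29 Å and 2.40 Å in eight of ten of the card's reactions, 2.36 Å in their median, which is the estimate, 2.31 Å in the calculation, 0.05 Å apart; Si8-C2: between 2.33 Å and 2.49 Å in eight of ten of the card's reactions, 2.37 Å in their median, which is the estimate, 2.33 Å in the calculation, 0.04 Å apart. Judged by how far the bond changes have come, the transition state is central.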